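Start with what is drawn. The diene `[CH2:5]=[C:1](C)[C:8](=[CH2:9])OC` ends in two methylene carbons, C9 and C5. C9 is attached to C8, which bears the methoxy group, and C5 is attached to C1, which bears the methyl group. C8 and C1 are joined to each other. The partner, formaldehyde, `[CH2:4]=[O:3]`, offers carbon C4 and oxygen O3. Each end of the diene must meet one end of the carbonyl group, and there are two ways to pair them.

What exactly does each pairing make? Path 1 is `CO[C:8]([C:1](C)=[CH2:5])=[CH2:9].[CH2:4]=[O:3]>>CO[C:8]1=[C:1](C)[CH2:5][CH2:4][O:3][CH2:9]1`: C5-C4 forms and C9-O3 forms, giving `CO[C:8]1=[C:1](C)[CH2:5][CH2:4][O:3][CH2:9]1`. In that product O3 is bonded to C9, and C9 to the methoxy-bearing C8. Path 2 is `CO[C:8]([C:1](C)=[CH2:5])=[CH2:9].[CH2:4]=[O:3]>>CO[C:8]1=[C:1](C)[CH2:5][O:3][CH2:4][CH2:9]1`: C9-C4 forms and C5-O3 forms, giving `CO[C:8]1=[C:1](C)[CH2:5][O:3][CH2:4][CH2:9]1`. There O3 stands between C5 and C4, and C4 is bonded to C9. Each product holds a six-membered ring with one oxygen in it. On both paths C1-C8 rises to a double bond, and C1-C5, C8-C9 and C4-O3 drop to single bonds. The drawing shows which atoms pair up, and it gives no energy for either pairing. That energy is what has to be known.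

What should one expect from the structures alone? The forecaster reasoned that the methoxy group would push electron density mainly to C9 and that the methyl group would add far less to C5. The forecaster judged that C9 would be the most nucleophilic end of the diene. It reasoned that C4 would be the electrophilic end of formaldehyde and O3 the nucleophilic end. The forecaster argued that joining C9 to C4 would be the favourable arrangement. The forecaster thought that path 1 would pair nucleophile with nucleophile. The forecaster expected that path 2 would have the lower barrier by a moderate margin.

For what follows, barriers are counted from the separated molecules; unless something else is named they are given in electronic energy, in the gas phase, at ωB97M-V/def2-TZVP//B3LYP-D3(BJ)/def2-SVP. The blind forecast that path 2 would have the lower barrier holds: the barrier in electronic energy above the separated molecules at ωB97M-V/def2-TZVP//B3LYP-D3(BJ)/def2-SVP in the gas phase on path 1, 25.5 kcal/mol, is higher than that on path 2, 21.1 kcal/mol. On the margin, the blind forecast of 3.5 kcal/mol for the gap by which path 2 would lie below the other, both barriers taken in electronic energy above the separated molecules at ωB97M-V/def2-TZVP//B3LYP-D3(BJ)/def2-SVP in the gas phase, came out 0.9 kcal/mol too small, which counts as a hit.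

A barrier leaves open what the bonds are doing at the top. How far has each forming bond come at each saddle point? For that question, by bond order is meant the Wiberg bond order in the IAO basis, at B3LYP-D3(BJ)/def2-SVP. Take path 1. C5-C4 has made 54% of its change in bond order at the transition state of path 1, and C9-O3 has made 30% of its change in bond order. Which of its two bonds is in front? At the transition state of path 1, C5-C4 is further along than C9-O3. Now take path 2, with the ends paired the other way. C9-C4 has made 55% of its change in bond order at the transition state of path 2, and C5-O3 has made 26% of its change in bond order. The same question applies here. At the transition state of path 2, C5-O3 is less advanced than C9-C4.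

Now the fork itself, with both barriers counted from the common zero. Path 2 is favoured over path 1, of the paths computed, and the barrier in electronic energy above the separated molecules at ωB97M-V/def2-TZVP//B3LYP-D3(BJ)/def2-SVP in the gas phase of path 2 lies 4.4 kcal/mol below that of path 1.

What sets the two transition states apart? One candidate is overall progress, so how far have the forming bonds come on average? The mean share of their change in bond order that the two forming bonds have made at the transition state of path 1, 42%, and that at the transition state of path 2, 41%, are about the same. Where does each transition state stand along its path? The transition state is central in both paths. How evenly do the two new bonds advance on each path? The synchronicity at the transition state of path 1, 0.72, is larger than that at the transition state of path 2, 0.64.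

A sceptic will also ask about the products at the end of each path. The reaction energy in electronic energy between the separate, relaxed molecules of the two sides at ωB97M-V/def2-TZVP//B3LYP-D3(BJ)/def2-SVP in the gas phase on path 2, -28.8 kcal/mol, is lower than that on path 1, -27.4 kcal/mol.

One question remains: what do the barriers look like at the level used for the geometries? The barrier in electronic energy above the separated molecules at B3LYP-D3(BJ)/def2-SVP in the gas phase on path 1, 19.3 kcal/mol, is higher than that on path 2, 15.3 kcal/mol.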